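Student: How high is the barrier for this step, and how much does that number depend on the level of theory?

Tutor: Begin with the groups in `C/[CH:8]=[CH:1]\Br.N#Cc1ccc([C:2](=[O:3])[O:7][OH:6])cc1>>C[C@H:8]1[C@@H:1](Br)[O:6]1.N#Cc1ccc([C:2]([OH:3])=[O:7])cc1`. On the alkene, C1 carries the bromine atom and C8 carries the methyl group. In the other molecule, C2 carries the benzene ring with its cyano group, and it also holds O3 by a double bond and O7 by a single bond. O7 is joined to O6, and O6 carries H6.

Now read across the arrow. O6 ends up bonded to both C8 and C1, so C8-O6 and C1-O6 form and a ring closes. C8-C1 drops to a single bond. O6-O7 breaks, O6-H6 breaks, and H6-O3 forms. As drawn, from left to right, this step is an epoxidation of an alkene by a peracid (the Prilezhaev reaction). O7-C2 rises to a double bond, and C2-O3 drops to a single bond.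

The energy of the saddle point between the two ends has to come from the calculation. The saddle point and the minima on both sides were optimised at B3LYP-D3(BJ)/def2-SVP, and every other level here is a single point on those geometries. So two things stay open. How high does the saddle point stand at the level of its own geometry? And what number does each of the other levels give for this same saddle point?

Unless the sentence names something else, read every energy as electronic energy at B3LYP-D3(BJ)/def2-SVP in the gas phase and every barrier as measured from the separated molecules. For the saddle point, the calculation arrives at a barrier of 12.6 kcal/mol in electronic energy above the separated molecules at B3LYP-D3(BJ)/def2-SVP in the gas phase. Now for the single points. One of them yields a barrier of 15.2 kcal/mol in electronic energy above the separated molecules at B3LYP/6-31G(d)//B3LYP-D3(BJ)/def2-SVP in the gas phase. Next comes a barrier of 13.7 kcal/mol in electronic energy above the separated molecules at B3LYP-D3(BJ)/def2-TZVP//B3LYP-D3(BJ)/def2-SVP in the gas phase. Another single point brings a barrier of 26.0 kcal/mol in electronic energy above the separated molecules at M06-2X/6-31G(d)//B3LYP-D3(BJ)/def2-SVP in the gas phase. The remaining level brings a barrier of 23.6 kcal/mol in electronic energy above the separated molecules at ωB97X-D/def2-TZVP//B3LYP-D3(BJ)/def2-SVP in the gas phase.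

What about the two sides of the arrow themselves? Comparing them, the calculation delivers a reaction energy that comes to -50.0 kcal/mol in electronic energy between the separate, relaxed molecules of the two sides at B3LYP-D3(BJ)/def2-SVP in the gas phase. The single points, in the same order, start with a reaction energy that comes to -48.9 kcal/mol in electronic energy between the separate, relaxed molecules of the two sides at B3LYP/6-31G(d)//B3LYP-D3(BJ)/def2-SVP in the gas phase. Next comes a reaction energy that comes to -47.6 kcal/mol in electronic energy between the separate, relaxed molecules of the two sides at B3LYP-D3(BJ)/def2-TZVP//B3LYP-D3(BJ)/def2-SVP in the gas phase. Then stands a reaction energy that comes to -55.7 kcal/mol in electronic energy between the separate, relaxed molecules of the two sides at M06-2X/6-31G(d)//B3LYP-D3(BJ)/def2-SVP in the gas phase. The remaining level has a reaction energy that comes to -52.7 kcal/mol in electronic energy between the separate, relaxed molecules of the two sides at ωB97X-D/def2-TZVP//B3LYP-D3(BJ)/def2-SVP in the gas phase.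

Back to your question about the barrier: how many kilocalories lie between each single point and the number at the geometry's own level? Take the levels in the order used above. To begin, going from B3LYP-D3(BJ)/def2-SVP to B3LYP/6-31G(d)//B3LYP-D3(BJ)/def2-SVP, in electronic energy in the gas phase, raises the barrier, counted from the separated molecules, by 2.6 kcal/mol. Next, going from B3LYP-D3(BJ)/def2-SVP to B3LYP-D3(BJ)/def2-TZVP//B3LYP-D3(BJ)/def2-SVP, in electronic energy in the gas phase, raises the barrier, counted from the separated molecules, by 1.1 kcal/mol. Then, going from B3LYP-D3(BJ)/def2-SVP to M06-2X/6-31G(d)//B3LYP-D3(BJ)/def2-SVP, in electronic energy in the gas phase, raises the barrier, counted from the separated molecules, by 13.4 kcal/mol. And finally, going from B3LYP-D3(BJ)/def2-SVP to ωB97X-D/def2-TZVP//B3LYP-D3(BJ)/def2-SVP, in electronic energy in the gas phase, raises the barrier, counted from the separated molecules, by 11.0 kcal/mol.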